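On the left of `CC1([CH3:8])NC[C:9]1=[O:2]>>C[C@@]12NC[C@:9]1([OH:2])[CH2:8]2`, a carbonyl group and a carbon bearing two methyl groups stand side by side in a four-membered ring. A class means here the same pattern of bonds that form, break or change their order, between the same elements; its members are steps of two public data sets, computed anew.

The ring of the reactant holds four atoms: the carbonyl carbon C9, the quaternary carbon, the nitrogen, which carries one hydrogen, and a methylene group that links the nitrogen back to C9. O2 is the carbonyl oxygen, joined to C9 by a double bond. C9 bears no hydrogen; its neighbours are O2, the ring methylene and the quaternary carbon. C8 is the carbon of one of the two methyl groups, and H8 is one of its three hydrogens. The other methyl group takes no part in the change. C8 and C9 are not bonded in the reactant: each is joined by one bond to the quaternary carbon between them. O2 and H8 are unbonded as well.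

Four bonds change in this step. The C8-H8 bond breaks, and the O2-H8 bond forms on the oxygen. The C9-O2 bond drops to a single bond. The C8-C9 bond forms, a new bond between the methyl carbon and the carbonyl carbon. At the saddle point, C8, H8, O2 and C9 form a ring of four atoms.

New in the product `C[C@]12[CH2:8][C@@:9]1([OH:2])CN2` is a three-membered ring of C8, C9 and the quaternary carbon, fused to the four-membered ring along the bond between C9 and the quaternary carbon. C9 now bears a hydroxyl group, and C8 is a methylene group.

Gas phase, electronic energies, barriers from the minimum at the reactant end of the path; the geometries come from B3LYP-D3(BJ)/def2-SVP. The barrier of this step: 90.8 kcal/mol at M06-2X/def2-TZVP; 92.7 kcal/mol at ωB97M-V/def2-TZVP; the move, +1.9 kcal/mol. In its class, 95 steps computed alike, the same change comes to -0.4 kcal/mol in the median and to between -1.8 kcal/mol and +0.6 kcal/mol in eight of ten: this step lies over the upper end of that span. Between M06-2X/def2-TZVP and ωB97M-V/def2-TZVP the class's median move is small, -0.4 kcal/mol: on a next step of this class computed alike it is the allowance that counts: 1.4 kcal/mol around the barrier at M06-2X/def2-TZVP with the median added, as in eight of ten or more of these steps. On this step itself 90.8 kcal/mol with the median added gives 90.4 kcal/mol, 2.3 kcal/mol from the 92.7 kcal/mol at ωB97M-V/def2-TZVP: outside that allowance; taken as it is, the barrier at M06-2X/def2-TZVP misses that at ωB97M-V/def2-TZVP by 1.9 kcal/mol; this step is one of the 95 steps counted.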